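`O=C(C(F)(F)F)[C@@H:11]1[CH2:4][C@@H:5]2[CH:8]=[CH:10][C@H:6]1[CH:9]=[CH:3]2>>O=C(C(F)(F)F)[CH:11]=[CH2:4].[cH:5]1[cH:8][cH:10][cH:6][cH:9][cH:3]1`

`N#CC[C@@H:11]1[CH2:4][C@H:5]2[CH:8]=[CH:10][C@@H:6]1[CH:9]=[CH:3]2>>N#CC[CH:11]=[CH2:4].[cH:5]1[cH:8][cH:10][cH:6][cH:9][cH:3]1`

The pair shown is made of two reactions of a single class: each time, from left to right as drawn, a retro-Diels-Alder loss of an alkene from a bicyclooctadiene to an arene.

One change separates the two structures: the group on C11 is trifluoroacetyl in the trifluoroacetyl member and cyanomethyl in the cyanomethyl member. The left-hand side of each is a single molecule, a bicyclooctadiene with bridgehead carbons C5 and C6. Three bridges link them: one through C8 and C10, one through C3 and C9, and one through C4 and C11. The right-hand side of each is two molecules: benzene, made of C5, C8, C10, C6, C9 and C3, and an alkene with C11 and C4 as its double-bond carbons. For both members, C5-C4 and C6-C11 break, and C11-C4 rises to a double bond. In the benzene ring, C5-C8, C5-C3, C10-C6 and C6-C9 gain double-bond character; C8-C10 and C9-C3, drawn double on the left, are aromatic ring bonds on the right. The changed group sits directly on C11, an atom whose bonds change, on both sides: on the bicyclic carbon at the left, on the alkene carbon at the right. In the trifluoroacetyl member the carbonyl carbon is attached to C11 and carries the trifluoromethyl group. In the cyanomethyl member a methylene carbon is attached to C11 and carries the cyano group.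

What is compared throughout is the electronic reaction energy in the gas phase; two reaction energies within 1.0 kcal/mol of each other are too close to call; otherwise the more negative one is named as the lower; one definition serves both members: right-hand side less left-hand side, taken between the separate, relaxed molecules of the two sides; structures are not part of the comparison: reactants and products are those optimised at B3LYP-D3(BJ)/def2-SVP for both levels.

At B3LYP-D3(BJ)/def2-SVP the reaction energy of the trifluoroacetyl member is -5.1 kcal/mol and that of the cyanomethyl member -3.9 kcal/mol: the trifluoroacetyl member is lower in reaction energy by 1.2 kcal/mol.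

At B3LYP-D3(BJ)/def2-TZVP the trifluoroacetyl member shows a reaction energy of -12.2 kcal/mol, the cyanomethyl member one of -9.8 kcal/mol: the trifluoroacetyl member is lower in reaction energy by 2.4 kcal/mol.

Subtracting the trifluoroacetyl member's reaction energy from the cyanomethyl member's gives the energy of a formal exchange: the cyanomethyl member's reaction forwards, the trifluoroacetyl member's backwards.

As the level changes, the trifluoroacetyl member's reaction energy shifts by -7.1 kcal/mol, the cyanomethyl member's by -5.9 kcal/mol; the difference reads +1.2 kcal/mol at B3LYP-D3(BJ)/def2-SVP and +2.4 kcal/mol at B3LYP-D3(BJ)/def2-TZVP and so changes by 1.2 kcal/mol.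

Within the class (130 counted pairs from 110 reactions), one reaction energy shifts by 6.1 kcal/mol and a pair's difference by 0.3 kcal/mol (median sizes); in eight pairs out of ten the difference changes by 0.8 kcal/mol at most; 70 pairs can be ranked at B3LYP-D3(BJ)/def2-SVP, and at B3LYP-D3(BJ)/def2-TZVP the ranking is unchanged in 58, reversed in none and lost, as too close, in 12; this pair was itself counted for the class.

On a further pair from this class, take the difference as it stands at B3LYP-D3(BJ)/def2-SVP and use that value at B3LYP-D3(BJ)/def2-TZVP: eight pairs out of ten stay within 0.8 kcal/mol; the ranking is kept in 58 of 70 ranked pairs; a difference changes by 0.3 kcal/mol in the median, a reaction energy on its own shifts by 6.1 kcal/mol: at least twice as much; the accuracy of either level is not what these counts test.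

For this pair the rule is off by 1.2 kcal/mol, a miss outside the 0.8 kcal/mol that covers eight pairs in ten; at B3LYP-D3(BJ)/def2-SVP as at B3LYP-D3(BJ)/def2-TZVP, the lower reaction energy belongs to the trifluoroacetyl member.

How often such an estimate holds was counted on some computed cases of the class; for further cases it may hold less often.

With the geometries unchanged, a better level, ωB97M-V/def2-TZVP, gives reaction energies of -0.7 kcal/mol for the trifluoroacetyl member and +0.6 kcal/mol for the cyanomethyl member.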